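How do I set two unrelated reactions side by side and read each one off its drawing?

Read the named atoms off the first reaction, `C=[N:11][CH2:2][O:8][CH2:10]C>>[O:8]=[CH2:2].C=[N:11][CH2:10]C`. Four atoms carry labels. N11 is an imine nitrogen: it holds a double bond to an unlabelled terminal methylene carbon and a single bond to C2. C2 is a methylene carbon between two heteroatoms, with N11 on one side and O8 on the other. O8 is an ether oxygen, bonded to C2 and to C10. C10 is the methylene carbon of an ethyl group, and it carries that group's methyl carbon, which has no label. Read from end to end, the reactant is one unbranched chain of six heavy atoms: methylene carbon, nitrogen, methylene carbon, oxygen, methylene carbon, methyl carbon. It has no ring, no formal charge and one double bond.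

The named atoms of the second reaction come next, `C=[CH:12][N:1](O)[N:9]=[CH2:5]>>C=[CH2:12].O[N:1]=[N+:9]=[CH-:5]`. Five atoms are named here, and one of them is a hydrogen, which has no label of its own in the drawing. N1 is a branching nitrogen with three single bonds: to C12, to N9 and to a hydroxyl oxygen that has no label. C12 is the inner carbon of a vinyl group, bonded to N1 and double-bonded to an unlabelled terminal methylene carbon. N9 is an imine nitrogen, bonded to N1 and double-bonded to C5. C5 is a terminal methylene carbon, and H5 is one of its two hydrogens. This reactant also has six heavy atoms, but they branch at N1, and it holds two double bonds, one on each side of that nitrogen. It has no ring and no formal charge either.

Now follow the bonds in the first reaction. The ethyl group travels from oxygen to nitrogen. C10-N11 forms and C10-O8 breaks. C2-N11 breaks as well, and C2-O8 rises to a double bond. That tally is one bond that forms, two that break and one that rises to a double bond. Four atoms are involved, C2, O8, C10 and N11, and at the transition state they form a ring of four atoms. At the end there are two molecules. C2 and O8 are now the carbon and oxygen of formaldehyde, `C=O`. The other product is a new imine, `C=[N:11][CH2:10]C`, in which N11 carries the ethyl group through C10 and still holds its double bond to the terminal methylene carbon. The carbon-oxygen double bond was absent from the reactant, and so was the bond from nitrogen to the ethyl group.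

In the second reaction the traveller is H5, which passes from carbon to carbon. C5-H5 breaks and C12-H5 forms. N1-C12 breaks as well, and N1-N9 rises to a double bond. The tally is the same: one bond forms, two break, one rises to a double bond. At the end, C12 and its methylene partner are the two carbons of ethylene, `C=[CH2:12]`, and C12 now bears two hydrogens, the former H5 among them. The other product is `[CH-:5]=[N+:9]=[N:1]O`, a chain that runs from C5 through N9 to N1, with the hydroxyl group still on N1. N9 stands double-bonded to both neighbours and bears a formal plus charge; C5 bears a formal minus charge and keeps one hydrogen. The reactant held no formal charges, and these two are new.

Lay the two drawings next to each other. Each reactant is neutral, open-chained and built from six heavy atoms, and each holds a terminal methylene carbon double-bonded to nitrogen. Each loses a carbon-nitrogen single bond. In each, the travelling group lands on an atom of that same broken bond: the nitrogen end in the first reaction, the vinyl carbon in the second. Each also gives the other atom of that broken bond a new double bond: to oxygen in the first reaction, to nitrogen in the second. The differences are plain too. The traveller is a whole ethyl group in the first reaction and a lone hydrogen in the second. The atoms differ: four carbons, one nitrogen and one oxygen against three carbons, two nitrogens and one oxygen. Formal charges appear in a product of the second reaction and in neither product of the first.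

Set side by side, in the second reaction a hydrogen is among the atoms whose bonds form or break, in the first reaction none is; both start from one molecule and end as more than one; the two are paired because their electronic barriers lie within 5.0 kcal/mol, their heavy atoms within three, they share no molecule and are not of one class.

Count the hydrogens on each drawing, one bond at a time. The first reactant has nine bonds to hydrogen, all of them to carbon: two on each of three methylene carbons and three on the methyl carbon. The second reactant has six: two on each terminal methylene carbon, one on the inner vinyl carbon and one on the hydroxyl oxygen. In the first reaction all nine stay where they are; in the second, H5 changes carbon.

Each barrier is counted from the minimum at the reactant end of the path; all stand at ωB97M-V/def2-TZVP on geometries from B3LYP-D3(BJ)/def2-SVP in the gas phase. A frequency calculation at B3LYP-D3(BJ)/def2-SVP gives the zero-point and thermal terms; the temperature is 298.15 K.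

Take the ethyl shift that gives formaldehyde, then the hydrogen shift that gives ethylene.

The barrier of the first reaction, kind by kind, in kcal/mol: 75.7 (electronic energy), 73.1 (with zero-point energy), 72.9 (enthalpy), 73.7 (free energy, harmonic, 1 atm), 73.4 (free energy, low modes after Grimme, 1 M). The second reaction's barrier in kcal/mol: electronic energy 76.4; with zero-point energy 72.3; enthalpy 72.0; free energy (harmonic, 1 atm) 72.9; free energy (low modes after Grimme, 1 M) 72.6.

Both drawings begin from one reactant molecule, with nothing else on the left of the arrow.

Moving the standard state from 1 atm to 1 M leaves both free-energy barriers as they are: in each reaction one species goes in and one saddle point comes out. The low modes' treatment after Grimme moves the first reaction's barrier by about -0.3 and the second's by about -0.2 kcal/mol in the last step, apart from the standard state.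

The two barriers lie within 1.0 kcal/mol of each other at both ends of the series, in electronic energy and in free energy (low modes after Grimme, 1 M). Zero-point energy gives +1.5, the step to enthalpy +0.1, the step to free energy -0.1 and the last step 0.0 kcal/mol to the first reaction's barrier less the second's: in sum +1.5 kcal/mol, from -0.7 kcal/mol in electronic energy to +0.8 kcal/mol in free energy (low modes after Grimme, 1 M); a plus raises the first reaction's barrier against the second's. No other step moves the gap as far as zero-point energy does; among pairs of this kind (a hydrogen at the changing bonds in one reaction alone; both from one molecule to more than one) drawn as this one is, computed alike, in which one step leads at all, it is that step in 81 of every 100. Adding zero-point energy moves the second reaction's barrier by -4.1 and the first reaction's by -2.6 kcal/mol: the second reaction's step is the lower by 1.5 kcal/mol.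

Back on the drawing of the second reaction, C5-H5 sits on the terminal methylene carbon, the atom double-bonded to N9. Across both drawings, the first reaction has nine modes above 2,500 cm-1 in the reactant and nine at the saddle point; the second has six and five; in both the first count equals the number of bonds to hydrogen atoms; the second reaction has one such mode fewer at its saddle point and one bond to hydrogen that breaks, C5-H5; the first reaction has none fewer and none that breaks. For the bonds to hydrogen and for everything else, the modes above 2,500 cm-1 move the first reaction's barrier by +0.3 and the second's by -4.9 kcal/mol: the second reaction's part is the lower by 5.2 kcal/mol; all other modes together move the first's by -2.9 and the second's by +0.8 kcal/mol. In our pair, as in 82 of 100 pairs of this kind, the reaction with a hydrogen among the atoms whose bonds form or break has the lower zero-point step; this share is counted over all pairs of the kind, and asks only which zero-point step is the lower. The modes above 2,500 cm-1 are the stretches of the bonds to hydrogen; in the second reaction the hydrogen whose bond breaks has no such stretch at the saddle point, and that stretch's zero-point energy comes off the barrier; of the 5.2 kcal/mol that the modes above 2,500 cm-1 put between the two zero-point steps, all other modes together take back 3.7 kcal/mol.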